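Question: reading the step `CO[C@@:5]1(c2ccncc2)[CH:8]=[CH:4][C:3]1=O>>CO/[C:5](c1ccncc1)=[CH:8]/[CH:4]=[C:3]=O` from its structures, which bonds change between which atoms, and what stands at the reacting atoms on each side?

Answer: C5 carries a methoxy group and a pyridine ring, the latter joined through the ring carbon opposite its nitrogen, and C3 carries the ketone oxygen. The reactant is a four-membered carbon ring that holds this ketone and one carbon-carbon double bond. The step drawn here, read from left to right, is an electrocyclic ring opening of a cyclobutenone to a vinylketene. The ring runs C3, C4, C8, C5 and back to C3, with the double bond between C4 and C8. One bond breaks: C3-C5, the single bond between the carbonyl carbon and the carbon that bears the methoxy group and the pyridine ring. No pair of atoms gains a bond that was absent from the reactant. The product is an open chain of four carbons, C5, C8, C4 and C3, that ends in the ketene oxygen. Along this chain, C8-C5 rises to a double bond. C4-C8 drops to a single bond. C3-C4 rises to a double bond. C3 now stands between two double bonds, one to C4 and one to its oxygen, as the central carbon of the ketene. C5 is a stereocentre on the reactant side and a doubly bonded, trigonal carbon on the product side.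

Throughout this class one molecule becomes another; the geometries, the harmonic frequencies and the energies all come from one level, B3LYP-D3(BJ)/def2-SVP in the gas phase; each reaction energy is the difference between the minima at the two ends of the path: what the product side has, less what the reactant side has; 298.15 K, every species an ideal gas at 1 atm. This step's reaction energy: -9.6 kcal/mol in electronic energy, -10.4 kcal/mol in free energy; the correction is -0.8 kcal/mol. The entropy term alone comes to -0.7 kcal/mol: as many molecules leave as entered, and what changes is mostly vibration; the rest of the correction, -0.1 kcal/mol, is zero-point energy and thermal enthalpy. For the 550 computed steps of whatever class in which one molecule becomes another, the largest with 23 non-hydrogen atoms, around a median of +0.7 kcal/mol, four in five of the corrections lie from -1.8 kcal/mol to +3.6 kcal/mol; where no class is known, add 0.7 kcal/mol to the electronic reaction energy and keep a margin of 2.9 kcal/mol. The 127 steps counted for this class have their median correction at -1.6 kcal/mol, and four in five of the corrections lie between -2.4 kcal/mol and -0.8 kcal/mol; the step told here stands at the upper end of that range. The reaction energy in free energy of a further step of this class is estimated by its electronic reaction energy less 1.6 kcal/mol, the margin being 0.8 kcal/mol, that range's farthest reach from its median; both margins are on the correction between the two kinds of energy, neither on the level's own error. Here the rule by the count of molecules yields -8.9 kcal/mol and the calculation -10.4 kcal/mol: a gap of 1.5 kcal/mol, inside that rule's margin of 2.9 kcal/mol. With the class's median instead, -9.6 kcal/mol less 1.6 kcal/mol makes -11.2 kcal/mol, 0.8 kcal/mol away from the computed -10.4 kcal/mol, inside the class's margin of 0.8 kcal/mol; of the two the class's rule lands nearer.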